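Two molecules stand on the page: `CC[N:9]=[N+:8]=[N-:5].CN(C)/[CH:6]=[CH:7]/C#N>>CC[N:9]1[N:8]=[N:5][C@H:7](C#N)[C@H:6]1N(C)C`. The forecaster reasoned straight away that the dimethylamino group would push electron density onto C7 and that C6 would be left electron-poor. As drawn, from left to right, this step is a 1,3-dipolar cycloaddition of an azide to an alkene. Partner A is `CC[N:9]=[N+:8]=[N-:5]`, which bears N5, N8 and N9, and partner B is `CN(C)/[CH:6]=[CH:7]/C#N`, which bears C6 and C7.

Reading the drawing atom by atom, N9 carries the ethyl group and N5 is the bare end of the azide. C6 carries the dimethylamino group and C7 carries the cyano group. The azide brings three nitrogens in a row and the alkene brings two carbons, so the product is a five-membered ring. N9-C6 and N5-C7 are the two bonds that form. C6-C7 drops to a single bond. N9-N8 drops to a single bond as well. Each ring carbon keeps its hydrogen and its substituent, so nothing leaves the molecule.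

The forecaster reasoned that the azide was polarised too. It reasoned that N5 would be the electrophilic end and that N9 would be the nucleophilic end. The forecaster expected C7 to attack N5 and expected N9 to approach C6. The forecaster concluded that the electronics should be favourable. The forecaster pictured N5-C7 as the short bond of the transition state and N9-C6 as the long one. The forecaster judged that the match between the partners should bring the barrier below that of an unactivated alkene with an alkyl azide. It reasoned that charge transfer would mean less reorganisation before bonding began. The forecaster judged that the transition state would be early since the bulk of the bond shortening should still lie ahead.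

Now the structure itself. The search ends on a saddle point with a single imaginary frequency of 367i cm-1. Take the bond at C7: the optimised structure has N5-C7 at 1.98 Å at the transition state. The forecast of 2.10 Å for N5-C7 is 0.12 Å longer than the calculated value and counts as a hit. The bond at C6 comes next, and here the same structure has N9-C6 at 2.17 Å. The forecast of 2.45 Å for N9-C6 is 0.28 Å longer than the calculated value. The finished ring has N5-C7 at 1.50 Å at the product end of the path and N9-C6 at 1.48 Å.

How far have the bonds come at the saddle point? For this question, charges are IAO charges and bond orders are Wiberg bond orders in the IAO basis, at B3LYP-D3(BJ)/def2-SVP. The two new bonds show a bond order of 0.48 for N5-C7 at the transition state and a bond order of 0.30 for N9-C6. Among the bonds already in the two molecules, the calculation has a bond order of 1.41 for N9-N8, a bond order of 1.95 for N8-N5 and a bond order of 1.27 for C6-C7. In terms of progress, N5-C7 stands at 50% of its change in bond order. For the partner bond, N9-C6 stands at 32% of its change in bond order. On average the two forming bonds stand at 41% of their change in bond order. The blind forecast that the transition state would be early does not hold: the saddle point is central.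

As for the sequence, along the path N5-C7 changes before N9-C6. The motion at the saddle point tells of the same pair of bonds: of the stretching of the two forming bonds in the imaginary mode, N5-C7 makes up 75%. The path has a single stage.

Which way does charge go between the partners? Starting with the orbitals of the two molecules, the gap from the HOMO of partner A to the LUMO of partner B at B3LYP-D3(BJ)/def2-SVP, 6.5 eV, is larger than the gap from the HOMO of partner B to the LUMO of partner A at B3LYP-D3(BJ)/def2-SVP, 5.2 eV. Partner B has given up 0.19 e of charge at the transition state, and partner A has taken up 0.19 e of charge at the transition state.

Now the energy. Here the level is ωB97M-V/def2-TZVP//B3LYP-D3(BJ)/def2-SVP in the gas phase, energies are told in electronic energy and a barrier is measured from the separated molecules, save where something else is named. Closing the ring from the two molecules comes with a reaction energy of -19.4 kcal/mol between the separate, relaxed molecules of the two sides, in electronic energy at ωB97M-V/def2-TZVP//B3LYP-D3(BJ)/def2-SVP in the gas phase. How high is the pass on the way there? One set of structures, the saddle point and the minima on both sides as optimised at B3LYP-D3(BJ)/def2-SVP, gives a barrier in electronic energy above the separated molecules in the gas phase of 15.7 kcal/mol at B3LYP-D3(BJ)/def2-SVP, 18.0 kcal/mol at M06-2X/6-31G(d), 18.4 kcal/mol at PBE0-D3(BJ)/def2-TZVP, 19.0 kcal/mol at ωB97X-D/def2-SVP and 20.1 kcal/mol at ωB97M-V/def2-TZVP. The blind forecast of 14.0 kcal/mol for the barrier in electronic energy above the separated molecules at ωB97M-V/def2-TZVP//B3LYP-D3(BJ)/def2-SVP in the gas phase lies 6.1 kcal/mol under the calculated value.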